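`CC(C)(C)[C:8]1=[CH:1][CH2:2][S:3](=O)(=O)[CH2:5]1>>CC(C)(C)[C:8]([CH:1]=[CH2:2])=[CH2:5].O=[S:3]=O`

`O=[S:3]1(=O)[CH2:2][CH:1]=[CH:8][CH2:5]1>>O=[S:3]=O.[CH2:2]=[CH:1][CH:8]=[CH2:5]`

Taken from left to right as drawn, the one reaction is a cheletropic loss of sulfur dioxide from a 3-sulfolene to a diene and so is the other.

In the tert-butyl member and the hydrogen member alike, the left-hand side is one molecule: a five-membered ring of four carbons and one sulfur, S3, with two oxygens on the sulfur. S3 is joined to C2 and to C5, the two methylene carbons of the ring. The right-hand side of each is two molecules: sulfur dioxide and an open-chain diene whose four carbons run C2, C1, C8, C5. Two bonds break, C2-S3 and C5-S3, so the ring is gone. C2-C1 rises to a double bond, C8-C5 rises to a double bond, and C1-C8 drops to a single bond. The one group that is changed stands on C8: the tert-butyl member carries a tert-butyl group there and the hydrogen member a hydrogen, on the left-hand side and on the right-hand side alike. C8 is itself an atom whose bonds change, as one end of C1-C8 and of C8-C5. It holds no bond to S3. The group stands next to C5, which loses its bond to S3, and C2 lies beyond C1 on the other side of C8.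

Reactants and products keep their gas-phase structures, and the solvent model is applied to these in a single-point calculation; one definition serves both members: right-hand side less left-hand side, taken between the separate, relaxed molecules of the two sides; which member has the lower, that is the more negative, reaction energy is said only for differences above 1.0 kcal/mol; only the medium changes; the reaction energies stay electronic and at B3LYP-D3(BJ)/def2-SVP.

Taken in the gas phase, the reaction energy is 12.7 kcal/mol in the tert-butyl member's case and 6.0 kcal/mol in the hydrogen member's; the two differ by 6.7 kcal/mol, with the hydrogen member the lower.

In a conductor-like polarizable continuum model of acetonitrile the reaction energy of the tert-butyl member is 16.7 kcal/mol and that of the hydrogen member 9.8 kcal/mol; the hydrogen member's reaction energy is the lower of the two, by 6.9 kcal/mol.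

The difference, the hydrogen member's reaction energy less the tert-butyl member's, is itself a reaction energy: that of a formal exchange, the hydrogen member's reaction run forwards and the tert-butyl member's run backwards.

From the gas phase to the conductor-like model of acetonitrile, +4.0 kcal/mol is the shift of the tert-butyl member's reaction energy and +3.8 kcal/mol that of the hydrogen member's; the difference between the two changes by 0.2 kcal/mol, from -6.7 kcal/mol to -6.9 kcal/mol.

Within the class (365 counted pairs from 285 reactions), by size, reaction energies shift by 3.2 kcal/mol in the median and differences change by 0.5 kcal/mol; eight in ten differences change by no more than 0.9 kcal/mol; 269 pairs can be ranked in the gas phase, and in the conductor-like model of acetonitrile the ranking is unchanged in 258, reversed in none and lost, as too close, in 11; this pair is part of that count.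

For one more pair from the class, the difference in the conductor-like model of acetonitrile can be put equal to the one in the gas phase, a rule that is off by 0.9 kcal/mol or less eight times out of ten; the lower member stays the lower in 258 of 269 pairs that can be ranked; for a single reaction energy the median shift is 3.2 kcal/mol, two times the difference's 0.5 kcal/mol or more; the counts compare one setting with the other and give no verdict on the continuum model.

Held against that rule, this pair's difference changes by 0.2 kcal/mol, within the rule's 0.9 kcal/mol; the ranking is the same both times: the hydrogen member lies lower in the gas phase and in the conductor-like model of acetonitrile.

How often such an estimate holds was counted on some computed cases of the class; for further cases it may hold less often.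

On the same geometries the more reliable ωB97M-V/def2-TZVP gives gas-phase reaction energies of +21.8 kcal/mol for the tert-butyl member and +16.6 kcal/mol for the hydrogen member.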